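`[RhH2+:8]<-1<-2(<-[CH2:3]=[CH:1]1[C@@]1(c3ccc4c(ncnn43)N)[O:2][C@@H]([C@@H](O)[C@H]1O)CO)(<-[P:7](c1ccccc1)(CC[P:6]2(c1ccccc1)c1ccccc1)c1ccccc1)<-[OH:5]C`

A: Rh8 keeps its unnamed hydrogen, P6 and P7 in their chelate ring, and its oxygen donor, while the five-membered ring holding O2 and the fused bicycle with its amino group stay untouched. `[RhH2+:8]<-1<-2(<-[CH2:3]=[CH:1]1[C@@]1(c3ccc4c(ncnn43)N)[O:2][C@@H]([C@@H](O)[C@H]1O)CO)(<-[P:7](c1ccccc1)(CC[P:6]2(c1ccccc1)c1ccccc1)c1ccccc1)<-[OH:5]C>>[RhH+:8]<-1(<-[OH:5]C)([C@H:1]([C@@]2([C@@H]([C@@H]([C@H]([O:2]2)CO)O)O)c2n3ncnc(c3cc2)N)[CH3:3])<-[P:7](c2ccccc2)(CC[P:6]1(c1ccccc1)c1ccccc1)c1ccccc1`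

B: The ligands of Rh8 at the start include bis(diphenylphosphino)ethane and methanol. Where do the numbers come from?

A: OrbMol v2 (a neural network potential) gave the energies and structures. The vinyl group C1-C3 hangs from the ring carbon next to O2, and both of its carbons sit on Rh8.

B: What kind of step is this?

A: The change drawn is an insertion of an alkene into one rhodium-hydrogen bond of a cationic dihydride. C3-H8 forms, and Rh8-H8 and Rh8-C3 pass into an agostic contact. C1 stays on Rh8 as an alkyl carbon, and C3 becomes a methyl group beside it.

B: How does the alkene sit before H8 moves?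

A: At the start the alkene is already lined up with the bond from Rh8 to H8.

B: Does the metal lose all contact with C3 and H8?

A: Though it is not drawn, at the end H8 and C3 are still held by Rh8, an agostic contact.

B: What happens to the distances around the metal?

A: Rh8-H8 stands at 1.61 Å at the top, against 1.58 Å at the outset and 1.89 Å at the finish. At the outset Rh8-C3 is 2.24 Å, at the top 2.22 Å, at the finish 2.35 Å.

B: And the carbons of the old alkene?

A: C1-C3 goes from 1.38 Å through 1.42 Å at the top to 1.51 Å. Rh8-C1 is 2.15 Å at the top and 2.06 Å at the finish.

B: What about the two phosphorus atoms?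

A: Rh8-P7 passes from 2.37 Å at the outset to 2.33 Å at the top and to 2.23 Å at the finish. Rh8-P6 passes from 2.27 Å through 2.31 Å at the top to 2.36 Å.

B: How far has H8 come on C3?

A: C3-H8 is 1.17 Å at the finish. No length is given for C3-H8 in the transition structure, where the method is less sure.

B: Where does the methanol hydrogen H5 point, relative to the ring oxygen?

A: The distance H5···O2 is 1.8 Å at the outset, 1.8 Å at the top and 1.7 Å at the finish.

B: On to the energies, then. How were they obtained?

A: OrbMol v2 imitates ωB97M-V/def2-TZVPD; a small network taught at this level on like steps corrected its electronic energies.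

B: What charge does the system carry?

A: The system bears one positive charge in all, and no counterion was included. Barriers start from the starting form, in gas-phase electronic energy. The step needs a climb of 2.8 kcal/mol to the saddle point. The barrier belongs to a single initial conformer. The finish then faces an activation barrier of 7.2 kcal/mol for the way back.

B: Where does the finish sit on that scale?

A: The end lies 4.4 kcal/mol below the start. One barrier of the step, forward or back, is near the error of the method. Zero-point energy is not part of the electronic energies, and a hydrogen moves in this step.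

B: What else stays outside this picture?

A: Forms with the ligands rearranged were not computed. The remaining steps of the cycle were left out.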